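What sits on or next to the reacting atoms in `Cl[CH2:1]/[CH:8]=[CH:7]\[CH:5]=[CH2:9]>>Cl/[CH:1]=[CH:8]\[CH:7]=[CH:5]/[CH3:9]`? The reactant is an open chain of five carbons, linked in the order C1, C8, C7, C5, C9. C1 is the carbon of a chloromethyl group: it bears the chlorine atom, H1 and another hydrogen. Its neighbour C8 is a carbon of the C8-C7 double bond, and across that bond C1 and C5 are drawn cis. C9, at the far end of the chain, is a methylene end, joined to C5 by a double bond. C8, C7 and C5 each carry one hydrogen. Chlorine is the one substituent on the chain other than hydrogen, and it stands directly on C1, the carbon that gives up H1.

The step drawn here, read from left to right, is a [1,5]-sigmatropic hydrogen shift.

Which bonds are made and broken outright? One bond breaks and one bond forms, and both belong to the same hydrogen. H1-C1 breaks at the chlorine-bearing end of the chain. H1-C9 forms at the methylene end. H1 thus moves between the two terminal carbons, and the carbon skeleton stays intact from C1 through to C9.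

What happens to the double bonds along the chain? Each of the four carbon-carbon bonds changes its order. C5-C9 drops to a single bond, and C7-C5 rises to a double bond. C8-C7 drops to a single bond, and C1-C8 rises to a double bond. The chain holds two double bonds on both sides of the arrow, each moved one position toward C1.

What does the product carry at the same atoms? C1 now bears the chlorine atom and one hydrogen, and it is a carbon of the C1-C8 double bond. The chlorine therefore stands on a double bond, where it stood on a saturated carbon in the reactant. C9 now holds the former H1 and its two original hydrogens, which makes it a methyl group on C5. Across the C7-C5 double bond, C8 and C9 are drawn cis. Product and reactant are neutral isomers: every atom of the one is found in the other.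

Energies are electronic, at B3LYP-D3(BJ)/def2-SVP in the gas phase, counted from the minimum at the reactant end of the path; how far a bond has come means the share made of its change in Wiberg bond order between the path's two ends. This step's barrier is 35.2 kcal/mol and its reaction energy -1.7 kcal/mol. The saddle point has H1-C9 at 1.40 Å (bond order 0.49) and H1-C1 at 1.46 Å (bond order 0.44).

52%: so far, on the mean, the two forming and breaking bonds have come at the saddle point; over 508 steps of the class, computed alike, the median is 49%, and the middle eight tenths run from 47% to 51%: this step lies at the upper edge of that span, within a point of its end. Halved at the median of their reaction energies, -3.4 kcal/mol, these steps show a median of 49% at the saddle points of the half with the lower reaction energies and of 50% in the other half: within a point of each other: in this class the two halves do not part; this step is of the half with the higher reaction energies. Three classes, computed alike and ordered by their median reaction energies, each with that median and, behind it, the median of how far the bonds have come at its saddle points: 258 steps of the kind a 1,3-dipolar cycloaddition of an azomethine ylide to an alkene: -43.0 kcal/mol, 27%; 342 steps of the kind a [2+2] cycloaddition of a ketene with a carbonyl compound to a beta-lactone: -30.7 kcal/mol, 34%; this step's own class, 508 steps: -3.4 kcal/mol, 49%. On a next step of this step's class allow for 2 points to either side of the class's median: eight of ten or more of its steps lie within that.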